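`CC[N+:6](=[CH2:5])[O-:4].Fc1cc(F)cc([C:7]#[N:3])c1>>CC[N:6]1[CH2:5][N:3]=[C:7](c2cc(F)cc(F)c2)[O:4]1`

`C1CC1[N+:6](=[CH2:5])[O-:4].Fc1cc(F)cc([C:7]#[N:3])c1>>Fc1cc(F)cc([C:7]2=[N:3][CH2:5][N:6](C3CC3)[O:4]2)c1`

One class holds both reactions shown: taken from left to right as drawn, either one is a 1,3-dipolar cycloaddition of a nitrone to a cyano group.

Common to the ethyl member and the cyclopropyl member: the partner on the left, a difluorophenyl ring carrying a cyano group with carbon C7 and nitrogen N3, and the nitrone unit, where O4 sits on N6 and N6 is double-bonded to the methylene carbon C5. Left-hand side of each: two separate molecules, the nitrone and the cyano compound, with a formal plus on N6 and a formal minus on O4. Right-hand side of each: one neutral molecule holding a five-membered ring, atoms in ring order O4, N6, C5, N3, C7.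

New on the right: C5-N3 forms and O4-C7 forms, each joining an atom of the nitrone to an atom of the cyano group. C5-N6 drops to a single bond. N3-C7, triple on the left, drops to a double bond, and that double bond lies inside the ring.

The one changed group stands on N6: an ethyl group in the ethyl member, a cyclopropyl group, bonded through a ring carbon, in the cyclopropyl member. It is on N6 on both sides, directly on an atom whose bond to C5 changes. On the right N6 is the ring nitrogen between C5 and O4. C7 and N3 stand further off: on the left in the other molecule, on the right two bonds from N6.

Reaction energies are ranked with their signs, the more negative being the lower, and not ranked at 1.0 kcal/mol or less apart; only the level changes; the reaction energies stay electronic and in the gas phase; one definition serves both members: right-hand side less left-hand side, taken between the separate, relaxed molecules of the two sides; the structures of reactants and products were optimised once, at B3LYP-D3(BJ)/def2-SVP, and both levels use them.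

At B3LYP-D3(BJ)/def2-SVP the reaction energy of the ethyl member is -29.7 kcal/mol and that of the cyclopropyl member -30.0 kcal/mol; the two differ by 0.3 kcal/mol: too close to call.

At ωB97M-V/def2-TZVP, -30.4 kcal/mol is computed as the reaction energy of the ethyl member, -31.5 kcal/mol as that of the cyclopropyl member, so that the cyclopropyl member lies 1.1 kcal/mol lower.

Subtracting the ethyl member's reaction energy from the cyclopropyl member's gives the energy of a formal exchange: the cyclopropyl member's reaction forwards, the ethyl member's backwards.

The ethyl member's reaction energy shifts by -0.7 kcal/mol between B3LYP-D3(BJ)/def2-SVP and ωB97M-V/def2-TZVP; the cyclopropyl member's shifts by -1.5 kcal/mol; that takes the difference from -0.3 kcal/mol to -1.1 kcal/mol: a change of 0.8 kcal/mol.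

The count for this class covers 48 pairs built from 43 reactions: the median shift of a reaction energy is 1.4 kcal/mol in size, the median change of a difference 1.0 kcal/mol; eight in ten differences change by 1.6 kcal/mol or less; a lower member is named at B3LYP-D3(BJ)/def2-SVP in 27 pairs; at ωB97M-V/def2-TZVP that member stays lower in 25, gives way in none, and the call is too close in 2; this pair is one of the pairs counted for the class.

In the case of one more pair from this class, the difference at B3LYP-D3(BJ)/def2-SVP serves as the estimate at ωB97M-V/def2-TZVP, to within 1.6 kcal/mol eight times out of ten; in 25 of the 27 ranked pairs the lower member stays the same; a difference changes by 1.0 kcal/mol in the median, a reaction energy on its own shifts by 1.4 kcal/mol: more, though not twice as much; whether either level is right in itself, these counts do not say.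

This pair's own difference changes by 0.8 kcal/mol between the two settings, within the rule's 1.6 kcal/mol; no ranking can be given at B3LYP-D3(BJ)/def2-SVP; at ωB97M-V/def2-TZVP the cyclopropyl member is the lower.

How often such an estimate holds was counted on some computed cases of the class; for further cases it may hold less often.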